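Before any energy, what do the drawn structures say? The reactant `O=[C:2]1[NH:5][CH2:6][CH:4]=[CH:7][CH2:1]1` is a ring of six atoms. C2 carries the carbonyl oxygen and is bonded to the nitrogen N5, which bears one hydrogen, and to the methylene carbon C1. N5 is bonded to a second methylene carbon, C6. Between the two methylene carbons sit C7 and C4, joined by the ring's double bond. The products are `C=CC=C` and `N=C=O`.

Which bonds must change to get there? C2-C1 breaks and C6-N5 breaks, which frees C2 and N5 as one fragment with the oxygen. In the four-carbon fragment, C1-C7 rises to a double bond, C7-C4 drops to a single bond, and C4-C6 rises to a double bond. C2-N5 rises to a double bond in the small fragment. At the saddle point the reacting atoms form a ring of six atoms.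

Two single bonds are given up in the same step. How high is the barrier for that, and how much does the number move when the level changes? A convention has to be fixed before any answer means something: barriers are counted from the minimum at the reactant end of the path; unless something else is named they are given in electronic energy, in the gas phase, at B3LYP-D3(BJ)/def2-SVP.

On that footing the calculation gives a barrier in electronic energy above the minimum at the reactant end of the path at B3LYP-D3(BJ)/def2-SVP in the gas phase that comes to 65.9 kcal/mol. What lies at the other end of the path? The calculation gives a reaction energy of 30.6 kcal/mol in electronic energy between the minima at the two ends of the path at B3LYP-D3(BJ)/def2-SVP in the gas phase.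

What does the dispersion term contribute to this barrier? With the term left out, the calculation gives a barrier in electronic energy above the minimum at the reactant end of the path at B3LYP/def2-SVP//B3LYP-D3(BJ)/def2-SVP in the gas phase that comes to 67.0 kcal/mol. Stated as a difference, at B3LYP-D3(BJ)/def2-SVP, in electronic energy, the D3(BJ) dispersion term lowers the barrier, counted from the minimum at the reactant end of the path, by 1.1 kcal/mol.

What does the next level give? The single points yield a barrier in electronic energy above the minimum at the reactant end of the path at M06-2X/def2-TZVP//B3LYP-D3(BJ)/def2-SVP in the gas phase that comes to 70.3 kcal/mol. Against the geometry's own level, going from B3LYP-D3(BJ)/def2-SVP to M06-2X/def2-TZVP//B3LYP-D3(BJ)/def2-SVP, in electronic energy in the gas phase, raises the barrier, counted from the minimum at the reactant end of the path, by 4.4 kcal/mol. For the two ends of the path this level gives a reaction energy of 29.4 kcal/mol in electronic energy between the minima at the two ends of the path at M06-2X/def2-TZVP//B3LYP-D3(BJ)/def2-SVP in the gas phase.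

And the remaining level? Its reaction energy comes as a reaction energy of 30.1 kcal/mol in electronic energy between the minima at the two ends of the path at ωB97M-V/def2-TZVP//B3LYP-D3(BJ)/def2-SVP in the gas phase. For the climb the calculation gives a barrier in electronic energy above the minimum at the reactant end of the path at ωB97M-V/def2-TZVP//B3LYP-D3(BJ)/def2-SVP in the gas phase that comes to 71.3 kcal/mol. Set against the starting level, going from B3LYP-D3(BJ)/def2-SVP to ωB97M-V/def2-TZVP//B3LYP-D3(BJ)/def2-SVP, in electronic energy in the gas phase, raises the barrier, counted from the minimum at the reactant end of the path, by 5.4 kcal/mol.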